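In the step `[CH:7]#[N+:5][CH2-:4].c1cc([C:2]#[CH:3])ccn1>>c1cc([C:2]2=[CH:3][CH:7]=[N:5][CH2:4]2)ccn1`, the nitrile ylide offers two reacting carbon ends. C7 carries one hydrogen and a triple bond to N5, which bears the formal positive charge. C4 is a methylene carbon bonded to N5 and bears the formal negative charge. N5 stands next to both reacting carbons of this partner. In the alkyne, C3 is the terminal carbon and carries one hydrogen. C2 carries the pyridine ring, attached through the ring carbon opposite the ring nitrogen. A triple bond joins C2 to C3. Two bonds form, C7-C3 and C4-C2. Each new bond joins a carbon of the ylide to a carbon of the alkyne: C7 meets the terminal C3, and C4 meets C2, the carbon with the pyridine ring. The drawn product holds a five-membered ring beside the pyridine ring. Its members are C2, C3, C7, N5 and C4. In that ring a double bond joins C2 to C3 and another joins C7 to N5, C2 still carries the pyridine ring, and C4 is again a methylene carbon. The product carries no formal charges. The step drawn here, read from left to right, is a 1,3-dipolar cycloaddition of a nitrile ylide to an alkyne.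

Two things about this step stay open in the drawing: the place of the transition state and the height of the climb to it. The level is B3LYP-D3(BJ)/def2-SVP in the gas phase and the energies are given in electronic energy, unless something else is named; a barrier is counted from the complex of the two partners. By bond order is meant the Wiberg bond order in the IAO basis, by charge the IAO charge.

Where does the transition state lie? The transition state comes at 23% of the stretch of the path in which the bonds change. The atoms to look at are the pairs C7 with C3 and C4 with C2. In the calculation, at 23% of the stretch of the path in which the bonds change the electronic energy at B3LYP-D3(BJ)/def2-SVP in the gas phase is 8.0 kcal/mol above the complex of the two partners, with C7-C3 at 2.31 Å (bond order 0.27), C4-C2 at 2.62 Å (0.16). How far have the bond changes come at the transition state? Judged by how far the bond changes have come at the transition state, 19% on average (under 40% early, over 60% late), the transition state is early; the per cent of the stretch says where it lies on the way, which is another measure. How high is the climb to the transition state? The calculation gives a barrier in electronic energy above the complex of the two partners at B3LYP-D3(BJ)/def2-SVP in the gas phase that comes to 8.0 kcal/mol. Next to it stands a barrier in electronic energy above the complex of the two partners at ωB97M-V/def2-TZVP//B3LYP-D3(BJ)/def2-SVP in the gas phase that comes to 10.3 kcal/mol.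

Along the path the bonds change in one stage. The same pairs of atoms stay in view. Then, at 97% of the stretch of the path in which the bonds change the electronic energy at B3LYP-D3(BJ)/def2-SVP in the gas phase is 73.4 kcal/mol below the complex of the two partners, with C7-C3 at 1.50 Å (bond order 1.08), C4-C2 at 1.67 Å (0.92). At 97% of that stretch the path is not yet at its end: the energy there lies 16.6 kcal/mol above the minimum at the product end of the path. The step as a whole has a reaction energy in electronic energy between the minima at the two ends of the path at B3LYP-D3(BJ)/def2-SVP in the gas phase that comes to -90.0 kcal/mol.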